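Groups first, straight off the drawing: `N#C/[CH:6]=[CH:8]\[CH:3]=[CH2:1].O=C[CH:7]=[CH2:4]>>N#C[C@@H:6]1[CH:8]=[CH:3][CH2:1][C@H:7](C=O)[CH2:4]1`. The diene is an open chain of four carbons, C1, C3, C8 and C6, with a cyano group on the terminal carbon C6 and a plain methylene end at C1. Its inner carbons, C3 and C8, carry hydrogen and no group. The dienophile is a two-carbon alkene, C7 and C4, with a formyl group on C7 and a methylene end at C4. So each partner has one end with a group on it and one end without. Now the changes, for my later self. The bonds C1-C7 and C6-C4 form in the same step. C1-C3 and C8-C6 each drop to a single bond, C3-C8 rises to a double bond, and C7-C4 drops to a single bond. What is new in the product is a ring of six carbons, in which C4 stands between C6, bearing the cyano group, and C7, bearing the formyl group. The path taken here is the exo one, with formyl as the reference group, and the carbonyl group on C7 is s-cis.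

A card (a summary in numbers, counted over reactions of one class) of this reaction's class rests on 50 reactions that we have computed ourselves; each is, as drawn, a Diels-Alder reaction; without exception they pair itaconic anhydride or a monosubstituted alkene with a 1-substituted or 2-substituted open-chain diene, or a 1,1-disubstituted alkene with a 2-substituted one; the card takes, of each reaction, the path that puts the dienophile's carbonyl group on its double bond exo (away from the diene's inner carbons) and places the carbon that bears it 1,3 to the diene's substituted carbon on the new ring. At ωB97M-V/def2-TZVP//B3LYP-D3(BJ)/def2-SVP in the gas phase, all energies are electronic; a barrier counts from the separated molecules. Half of the card's barriers lie under 16.7 kcal/mol, half over it; the middle eight tenths reach from 15.3 kcal/mol to 22.0 kcal/mol. As an estimate for a member left out, the median of the others has a mean absolute error of 2.0 kcal/mol; for 72% of the members it lies within two kcal/mol. The estimate for this reaction is 16.7 kcal/mol: the median of the members beside it. This reaction's own calculation finds a barrier of 24.3 kcal/mol. This barrier lies over the upper end of the span in which eight of ten of the card's barriers lie. By 7.6 kcal/mol the estimate is too low: a miss larger than the card's mean error, 2.0 kcal/mol. The card tells the two forming bonds by their length: in each of its reactions the shorter one and the longer one; at the saddle point, the shorter forming bond (C6-C4 here) measures 2.05 Å to 2.13 Å in eight of ten of the card's reactions, 2.10 Å by the card's estimate and 2.20 Å in the calculation; the longer forming bond (C1-C7 here) measures 2.39 Å to 2.50 Å in eight of ten of the card's reactions, 2.46 Å by the card's estimate and 2.36 Å in the calculation.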